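`COC(=O)O[C:9]1=[C:3](Cl)[C:6](=[O:4])[C:10](=[O:2])[O:8]1>>COC(=O)O[C:9]([C:3](Cl)=[C:6]=[O:4])=[O:8].[C-:10]#[O+:2]`

`Fc1ccc([C:9]2=[C:3](Cl)[C:6](=[O:4])[C:10](=[O:2])[O:8]2)cc1>>[O+:2]#[C-:10].Fc1ccc([C:9](=[O:8])[C:3](Cl)=[C:6]=[O:4])cc1`

One class holds both reactions shown: taken from left to right as drawn, either one is a loss of carbon monoxide from a furan-2,3-dione to an alpha-oxoketene.

Same in both members: one molecule with a five-membered ring on the left-hand side, two molecules on the right-hand side. Ring atoms first. O8 links C9 and C10, C10 carries O2 as a carbonyl, C6 carries O4 as a carbonyl, C3 carries the chlorine, and C3 and C9 share a double bond. On the right-hand side stand carbon monoxide, made of C10 and O2, and an open-chain ketene in which C3 and C6 are joined and C6 ends in O4, with C9 now a carbonyl carbon bearing O8. Two bonds break: O8-C10 and C10-C6. Those two losses take C10 out of the ring with O2 still on it. O8-C9 rises to a double bond, C6-C3 rises to a double bond, C3-C9 drops to a single bond, and C10-O2 rises to a triple bond. The one changed group sits on C9 on both sides. In the methoxycarbonyloxy member it is bound to C9 through an oxygen. In the 4-fluorophenyl member it is bound through a ring carbon, with the fluorine para to that carbon. Either way the group stands on an atom whose own bonds change, O8-C9 and C3-C9, and next to neither of the bonds that break.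

Which member has the lower, that is the more negative, reaction energy is said only for differences above 1.0 kcal/mol; reactants and products keep the structures optimised at B3LYP-D3(BJ)/def2-SVP, where their harmonic frequencies are computed as well; right-hand side less left-hand side, taken between the separate, relaxed molecules of the two sides: that is either member's reaction energy; only the kind of energy changes; level and medium stay B3LYP-D3(BJ)/def2-SVP and the gas phase; each free energy is that of ideal gases at 1 atm and 298.15 K; where one molecule becomes two, vibration is traded for the free motion of a further molecule, and the entropy so gained puts the reaction energy in free energy below the electronic one.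

In electronic energy the reaction energy of the methoxycarbonyloxy member is 13.3 kcal/mol and that of the 4-fluorophenyl member 29.0 kcal/mol; the difference comes to 15.7 kcal/mol, and the lower value belongs to the methoxycarbonyloxy member.

In free energy the methoxycarbonyloxy member shows a reaction energy of -1.7 kcal/mol, the 4-fluorophenyl member one of 13.3 kcal/mol, so that the methoxycarbonyloxy member lies 15.0 kcal/mol lower.

Run the 4-fluorophenyl member's reaction forwards and the methoxycarbonyloxy member's backwards, on paper: the energy of that exchange is the 4-fluorophenyl member's reaction energy less the methoxycarbonyloxy member's.

On going from electronic energy to free energy the reaction energy of the methoxycarbonyloxy member shifts by -15.0 kcal/mol, the one of the 4-fluorophenyl member by -15.7 kcal/mol: the difference goes from +15.7 kcal/mol to +15.0 kcal/mol, a change of 0.7 kcal/mol.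

From 235 reactions of this class 341 pairs were formed and counted: a pair's difference changes by a median of 0.3 kcal/mol, against 15.7 kcal/mol for a reaction energy alone, both as sizes; in eight pairs out of ten the change is 0.6 kcal/mol or less; for the 196 pairs that can be ranked in electronic energy, the ranking in free energy is the same in 188, reversed in none and too close to call in 8; that count includes this pair.

In the case of one more pair from this class, carry the difference in electronic energy over unchanged; eight times out of ten the difference in free energy lies within 0.6 kcal/mol of that; of the 196 ranked pairs the ranking survives in 188; one reaction energy alone shifts by 15.7 kcal/mol in the median, at least double the 0.3 kcal/mol of a difference; agreement between the two settings is counted; the accuracy of the harmonic treatment is a separate matter.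

Held against that rule, this pair's difference changes by 0.7 kcal/mol, outside the rule's 0.6 kcal/mol; in electronic energy as in free energy, the lower reaction energy belongs to the methoxycarbonyloxy member.

How often such an estimate holds was counted on some computed cases of the class; for further cases it may hold less often.

On the same geometries the more reliable ωB97M-V/def2-TZVP gives electronic reaction energies of +7.3 kcal/mol for the methoxycarbonyloxy member and +20.5 kcal/mol for the 4-fluorophenyl member.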